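In `C[CH2:3][CH2:8][C:9](=O)NN>>C[CH:3]=[CH2:8].NN[CH:9]=O`, the bonds to be made and broken are these: C9-H3 forms, C3-H3 breaks and C8-C9 breaks. Sorted by what happens to the bonds, this step stands with steps that start from one molecule, from two public data sets, recomputed at one level, in which likewise a carbon-hydrogen bond forms, a carbon-carbon bond breaks, a carbon-hydrogen bond breaks and a carbon-carbon single bond becomes a double bond. For the class it counts which bonds change and which of them share an atom, nothing else in the molecule; no member has more than 10 non-hydrogen atoms. The reactant, `C[CH2:3][CH2:8][C:9](=O)NN`, is butanehydrazide: an unbranched chain of four carbon atoms whose end carbon, C9, is the carbonyl carbon of a hydrazide group. C9 carries the carbonyl oxygen and the nitrogen of the hydrazide, whose second nitrogen is an amino group. C8, the methylene carbon next to it, carries two hydrogens and links C9 to C3. C3 is a second methylene carbon: it bears the methyl group at the end of the chain, H3 and one other hydrogen. C3 and C9 are both bonded to C8, and neither is bonded to the other. At the saddle point the reacting atoms C3, C8, C9 and H3 form a ring of four atoms. The one reactant molecule gives two product molecules. C8-C3 rises to a double bond in propene, `[CH2:8]=[CH:3]C`, where C3 bears the methyl group and one hydrogen and C8 is a methylene end. The other product is formohydrazide, `NN[CH:9]=O`: C9 bears the former H3 in place of C8, beside its oxygen and nitrogen. B3LYP-D3(BJ)/def2-SVP for energies, geometries and harmonic frequencies alike, an ideal gas at 298.15 K and 1 atm; in this class one molecule passes through the saddle point, and barriers count from the minimum at the reactant end of the path. A Gibbs free energy of activation adds to the electronic barrier the changes in zero-point energy, thermal enthalpy and, times minus the temperature, entropy. The electronic barrier of this step, 93.5 kcal/mol, becomes 90.8 kcal/mol in free energy: the correction amounts to -2.7 kcal/mol. 270 steps of the class are counted: their median correction is -3.1 kcal/mol, and four of five run from -6.1 kcal/mol to -2.0 kcal/mol; this step's correction lies inside that range. An estimate for a further step of the class: its electronic barrier with 3.1 kcal/mol taken off, give or take 3.0 kcal/mol; at least four counted steps in five bear that out. What the median correction gives here, 90.4 kcal/mol, misses the computed 90.8 kcal/mol by 0.4 kcal/mol: inside the margin.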